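`CC[C:6]#[N+:4][CH2-:1].C[C:3]#[C:5]C(F)F`

Two bonds have to be made here, C6-C5 and C1-C3, and we start by drawing the whole step on the board: `CC[C:6]#[N+:4][CH2-:1].C[C:3]#[C:5]C(F)F>>CC[C:6]1=[N:4][CH2:1][C:3](C)=[C:5]1C(F)F`. The drawing breaks no bond outright. C5-C3 and N4-C6 are each drawn triple on the left and double on the right.

Let us read the left side slowly. In `[CH2-:1][N+:4]#[C:6]CC` we have a methylene end, C1, with a formal negative charge. It is bonded to N4, which carries the formal positive charge, and N4 is triple-bonded to C6, which bears an ethyl group. In `C[C:3]#[C:5]C(F)F` the triple bond joins C3 and C5; C3 bears a methyl group and C5 a difluoromethyl group. We connect C1 to C3 and C6 to C5, so a ring closes through C1, N4, C6, C5 and C3, and the formal charges are gone on the right. Now the right side: `CCC1=NCC(C)=C1C(F)F` has a five-membered ring that holds one nitrogen and four carbons, and all three groups we have just named stay on it.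

As drawn, from left to right, this step is a 1,3-dipolar cycloaddition of a nitrile ylide to an alkyne.

The path runs in one stage.

We want numbers on the board now, and we agree on our terms. Here the level is B3LYP-D3(BJ)/def2-SVP in the gas phase, energies are told in electronic energy and a barrier is measured from the complex of the two partners, save where something else is named. Bond orders are Wiberg bond orders in the IAO basis.

Where on the path does the transition state lie? The transition state is reached at 29% of the stretch of the path in which the bonds change.

How high do we have to climb to reach it? The calculation gives a barrier that comes to 8.6 kcal/mol above the complex of the two partners, in electronic energy at B3LYP-D3(BJ)/def2-SVP in the gas phase. Right beside it we write a barrier that comes to 9.5 kcal/mol above the complex of the two partners, in electronic energy at ωB97M-V/def2-TZVP//B3LYP-D3(BJ)/def2-SVP in the gas phase.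

And how far have the bond changes come at that saddle point? Judged by how far the bond changes have come at the transition state, 18% on average (under 40% early, over 60% late), the transition state is early; the per cent of the stretch says where it lies on the way, which is another measure.

Now we walk forward along the path, with our eyes on the two pairs of atoms that we joined on the board, C6 with C5 and C1 with C3. Once 51% of the stretch of the path in which the bonds change lies behind, the electronic energy at B3LYP-D3(BJ)/def2-SVP in the gas phase has come to 1.0 kcal/mol above the complex of the two partners; C6-C5 measures 2.22 Å (bond order 0.45), C1-C3 measures 2.19 Å (0.50).

Then we go to the same two bonds again, C6-C5 and C1-C3, at one more point. Once 97% of that stretch lies behind, the energy has come to -61.7 kcal/mol; C6-C5 measures 1.68 Å (bond order 0.95), C1-C3 measures 1.55 Å (0.98).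

From the point at 97% of that stretch the energy has 27.0 kcal/mol yet to fall to the minimum at the product end of the path. In the calculation the step as a whole has a -88.7 kcal/mol reaction energy between the minima at the two ends of the path, in electronic energy at B3LYP-D3(BJ)/def2-SVP in the gas phase.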